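Look at what sits on the reacting atoms in the step as drawn: `N#CC[C:9](CC#N)=[S+:7][O-:4].c1coc(C[C:8]#[CH:2])n1>>N#CC[C:9]1(CC#N)[S:7][O:4][C:8](Cc2ncco2)=[CH:2]1`. As drawn, from left to right, this step is a 1,3-dipolar cycloaddition of a sulfine (a thiocarbonyl oxide) to an alkyne. The sulfine `N#CC[C:9](CC#N)=[S+:7][O-:4]` has C9 double-bonded to S7, and C9 carries two identical arms, each a methylene with a cyano group at its end. S7 bears a formal positive charge and is bonded to O4, which bears a formal negative charge. Its partner, `[CH:2]#[C:8]Cc1ncco1`, is a terminal alkyne: C2 carries the one alkyne hydrogen, and C8 carries a methylene. That methylene links the triple bond to an oxazole ring, at the ring carbon between the ring oxygen and the ring nitrogen. On the right stands one molecule, `N#CC[C:9]1(CC#N)[CH:2]=[C:8](Cc2ncco2)[O:4][S:7]1`, holding every atom of both reactants. Two new bonds appear. C9-C2 forms, joining the sulfine carbon to the hydrogen-bearing end of the alkyne, and O4-C8 forms, joining the oxygen to the end that carries the methylene. The product has a five-membered ring of one sulfur, one oxygen and three carbons, in the sequence C9, S7, O4, C8, C2. C9-S7 drops to a single bond. C2-C8, drawn triple on the left, is drawn double on the right. Neither S7 nor O4 bears a formal charge in the product. C9 is bonded to its two arms, S7 and C2. In the ring's alkene, C2 bears a hydrogen, and C8 bears O4 and the methylene to the oxazole.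

The geometries come from B3LYP-D3(BJ)/def2-SVP and stay the same at both levels; a reaction energy is the difference between the separate, relaxed molecules of the two sides; the comparison is of electronic energies in the gas phase. This step's reaction energy reads -59.9 kcal/mol at B3LYP/def2-SVP and -68.4 kcal/mol at B3LYP-D3(BJ)/def2-SVP: a shift of -8.5 kcal/mol. Within the class, over 679 counted steps, the shift has a median of -8.7 kcal/mol, eight of ten from -10.6 kcal/mol to -6.5 kcal/mol; this step, one of those counted, lies inside that span. For a further step in this class, the class's rule gives that step's reaction energy at B3LYP-D3(BJ)/def2-SVP as the one at B3LYP/def2-SVP less 8.7 kcal/mol; 2.2 kcal/mol is the margin, as far as that span reaches from the median; such a margin covers the move from one level to the other and says nothing of the error left at the second. Worked on this step, -59.9 kcal/mol less 8.7 kcal/mol makes -68.6 kcal/mol, against -68.4 kcal/mol at B3LYP-D3(BJ)/def2-SVP; the difference, 0.2 kcal/mol, is inside the margin. The def2-SVP basis is too small for the bonds of oxidised sulfur. This step's reaction energy is better taken from ωB97M-V/def2-TZVP, which on the same geometries gives -57.5 kcal/mol.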